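`N#C[C:3]1=[C:4](c2ccccc2F)[C@H:9]2O[C@@H:5]1[CH:8]=[CH:2]2`

A cyano group sits on C3 and an ortho-fluorophenyl group on C4 in the reaction as drawn, `N#C[C:3]1=[C:4](c2ccccc2F)[C@H:9]2O[C@@H:5]1[CH:8]=[CH:2]2>>N#C[c:3]1[c:4](-c2ccccc2F)[cH:9]o[cH:5]1.[CH:2]#[CH:8]`. As drawn, from left to right, this step is a retro-Diels-Alder loss of an alkyne from a 7-oxanorbornadiene to a furan. The reactant `N#C[C:3]1=[C:4](c2ccccc2F)[C@H:9]2O[C@@H:5]1[CH:8]=[CH:2]2` is a bicycle whose ring skeleton holds six carbons and one oxygen. C3 and C4 are joined by a double bond, and neither bears hydrogen. The atoms next to them, C5 and C9, are the two bridgeheads: each bears one hydrogen and is bonded to the ring oxygen, which forms the one-atom bridge between them. C5 is bonded to C3, and C9 is bonded to C4. C5 therefore stands next to the carbon with the cyano group, and C9 next to the carbon with the aryl group. The second two-carbon bridge is the double bond C8-C2. C8 and C2 each bear one hydrogen and no other group; C8 is attached to C5, and C2 to C9. The six carbons form a six-membered ring, and the oxygen closes two five-membered rings across it. Two bonds break in this step, C9-C2 and C5-C8, one at each bridgehead. C8-C2 rises to a triple bond, giving acetylene, `[CH:2]#[CH:8]`, in which C8 and C2 each keep their one hydrogen. C9-C4 rises to a double bond, C3-C5 rises to a double bond, and C4-C3 drops to a single bond. The new furan ring of `N#C[c:3]1[cH:5]o[cH:9][c:4]1-c1ccccc1F` consists of the oxygen, C5, C3, C4 and C9, with its double bonds now at C3-C5 and C9-C4. B3LYP-D3(BJ)/def2-SVP, gas phase, for energies, geometries and harmonic frequencies alike; in this class one molecule passes through the saddle point, and both barriers count from the reactant at its lowest located minimum. The energy that vibrations keep at absolute zero, the zero-point energy, differs between starting point and saddle point: that difference is added. The barrier goes from 39.1 kcal/mol in electronic energy to 35.7 kcal/mol with zero-point energy: by -3.4 kcal/mol. In the 196 reactions counted for this class the median correction is -2.9 kcal/mol, four in five from -3.4 kcal/mol to -2.3 kcal/mol. Taking 2.9 kcal/mol off the electronic barrier of each of these reactions gave the one with zero-point energy to within 0.6 kcal/mol in at least four cases in five: the margin to keep. What the median correction gives here, 36.2 kcal/mol, misses the computed 35.7 kcal/mol by 0.5 kcal/mol: inside the margin.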